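The bonds to be made and the double bonds to be given up are read off the atom labels in `O[C:1](O)=[O:7].C[C:3](C)=[C:2](C)C>>C[C:3]1(C)[C:1](O)(O)[O:7][C:2]1(C)C`. Sorted by what happens to the bonds, this step stands with steps that start from two molecules, from a public data set, recomputed alike, in which likewise a carbon-carbon bond forms, a carbon-oxygen bond forms, a carbon-carbon double bond becomes a single bond and a carbon-oxygen double bond becomes a single bond. Membership goes by the changing bonds and by which of them share an atom, not by what else the molecules bear; the largest member has 10 non-hydrogen atoms.

Two bonds form between the partners, C3-C1 and C2-O7, and no bond breaks. C2-C3 drops to a single bond, and C1-O7 drops to a single bond. One partner is carbonic acid, in which C1 is a carbonyl carbon carrying two hydroxyl groups besides its double bond to O7, and O7 is a terminal oxygen with no other neighbour. The other partner is tetramethylethylene, a symmetrical alkene: C2 and C3 are joined by the double bond, and each carries two methyl groups, so neither alkene carbon bears a hydrogen atom. At the saddle point C1, C3, C2 and O7 form a ring of four atoms, and the four changing bonds are the four sides of that ring. The product is an oxetane, and its new ring runs through C1, C3, C2 and O7. In it C1 is a saturated carbon bearing three oxygens, the two hydroxyl groups and the ring oxygen O7, with its fourth bond going to C3. C3 is a quaternary carbon, bound to C1, C2 and two methyl groups, and C2 bears two methyl groups, C3 and the ring oxygen.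

Both barriers are electronic energies in the gas phase, counted from the separated molecules, on geometries from B3LYP-D3(BJ)/def2-SVP. This step's barrier is 60.2 kcal/mol at B3LYP/def2-SVP and 52.1 kcal/mol at B3LYP-D3(BJ)/def2-SVP: it moves by -8.1 kcal/mol. Eight of ten of the 193 steps of its class computed alike show a move between -7.1 kcal/mol and -4.8 kcal/mol, with a median of -5.7 kcal/mol: this step lies under the lower end of that span. For a next step of this class computed alike, add the class's median to its barrier at B3LYP/def2-SVP and allow 1.4 kcal/mol either way for the barrier at B3LYP-D3(BJ)/def2-SVP: in the class itself that held for eight of ten or more of the steps. Taken as it is, this step's barrier at B3LYP/def2-SVP misses the one at B3LYP-D3(BJ)/def2-SVP by 8.1 kcal/mol; once the median is added the distance is 2.4 kcal/mol (the sum: 54.5 kcal/mol): outside the allowance. This step is itself among the 193 steps counted.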